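`C/[N:8]=[CH:7]/[O:5][C:1](C)=O`

What becomes of the acetyl carbon C1 in this step?

Look at the groups on the reacting atoms in the drawing: `C/[N:8]=[CH:7]/[O:5][C:1](C)=O>>C[N:8]([CH:7]=[O:5])[C:1](C)=O`.

As drawn, from left to right, this step is a Mumm rearrangement.

On the left stands `C/[N:8]=[CH:7]/[O:5][C:1](C)=O`, one open-chain molecule. N8 carries a methyl group and is double-bonded to C7. C7 bears one hydrogen and a single bond to O5, and O5 is joined to C1, the carbonyl carbon of an acetyl group. On the right stands `C[C:1](=O)[N:8](C)[CH:7]=[O:5]`, again one open-chain molecule. Here N8 has three carbon partners: its methyl group, C7 and C1. C7 is a formyl carbon, holding its hydrogen and O5, and the acetyl group sits on nitrogen. N8-C1 is the new bond, and O5-C1 breaks. C7-O5 rises to a double bond, and C7-N8 drops to a single bond.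

By reaction energy is meant the difference between the reactant and the product, each at its lowest located minimum; the geometries come from B3LYP-D3(BJ)/def2-SVP and stay the same at both levels; the comparison is of electronic energies in the gas phase. For this step the calculation gives a reaction energy of -22.1 kcal/mol at B3LYP-D3(BJ)/def2-SVP and of -19.8 kcal/mol at B3LYP-D3(BJ)/def2-TZVP: a shift of +2.3 kcal/mol. For this class (147 counted steps), shifts run from +1.2 kcal/mol to +2.8 kcal/mol in eight cases of ten, with a median of +2.1 kcal/mol; this step is among those counted and lies inside that span. As to a further step of the class, add 2.1 kcal/mol to its reaction energy at B3LYP-D3(BJ)/def2-SVP to estimate the one at B3LYP-D3(BJ)/def2-TZVP, give or take 0.9 kcal/mol (how far the span above reaches from its median); the margin tells how well the one level can stand in for the other in this class, not how accurate either is. For this step the rule yields -22.1 kcal/mol plus 2.1 kcal/mol, that is -20.0 kcal/mol, where B3LYP-D3(BJ)/def2-TZVP gives -19.8 kcal/mol, 0.2 kcal/mol away, inside the margin.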